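`CC(=O)[CH:9]=[N+:6]=[N-:5].C[C:3](C1CC1)=[CH2:2]`

An acetyl group sits on C9 of `CC(=O)[CH:9]=[N+:6]=[N-:5]`, a diazo ketone: C9 carries the carbonyl carbon of that group and one hydrogen, and it is the carbon end of the chain C9, N6, N5. As drawn, C9 is double-bonded to N6 and N6 is double-bonded to N5, with a formal positive charge on N6 and a formal negative charge on N5. N5 is the open end of this chain and carries no substituent. The partner is the alkene `C[C:3](C1CC1)=[CH2:2]`, with its double bond between C2 and C3. C2 is a methylene end with two hydrogens and no other group. C3 is the substituted end: it carries a methyl group and a cyclopropyl group, attached through one carbon of that ring. The two molecules join end to end. C9-C2 forms between the diazo carbon and the methylene end of the alkene, and N5-C3 forms between the nitrogen end of the chain and the substituted alkene carbon, in the same step. C9-N6 drops to a single bond, and C2-C3 drops to a single bond. The product `CC(=O)[C@@H:9]1[CH2:2][C@:3](C)(C2CC2)[N:5]=[N:6]1` is a pyrazoline, a five-membered ring of three carbon atoms and two neighbouring nitrogen atoms. Going round it, C9 is bonded to N6, N6 to N5 by a double bond, N5 to C3, C3 to C2, and C2 back to C9. The acetyl group stays on C9, which keeps its hydrogen. The methyl and cyclopropyl groups both stay on C3, now a ring carbon with no hydrogen, bonded to N5. C2 is the ring methylene between C3 and C9. The product as drawn has a defined configuration at C9 and at C3. A card of this reaction's class is counted over 55 reactions that we have computed ourselves, each with a path that joins its two ends; each is, as drawn, a 1,3-dipolar cycloaddition of a diazo compound to an alkene; all of them are computed here along the path that bonds the substituted carbon of the alkene to the nitrogen end of the dipole, pair a diazo compound with a 1,1-disubstituted alkene, and vary in the group on the diazo carbon and in the second group on the carbon that bears a methyl group. At ωB97M-V/def2-TZVP//B3LYP-D3(BJ)/def2-SVP in the gas phase, all energies are electronic; a barrier counts from the separated molecules. On the card the middle eight tenths of the barriers run from 11.4 kcal/mol to 22.4 kcal/mol, around a median of 16.9 kcal/mol. How far such an estimate carries, the members show: left out in turn and given the median of the others, they are missed by 3.8 kcal/mol on the mean; for 31% of them the estimate lies within two kcal/mol. Made without this reaction, the estimate is 16.7 kcal/mol. The barrier from the calculation itself is 18.9 kcal/mol. That lies inside the span of the card's middle eight tenths. The estimate missed by 2.2 kcal/mol, too low; that is smaller than the card's mean error of 3.8 kcal/mol. At the saddle point, for C9-C2 eight of ten of the card's reactions have 2.11 Å to 2.24 Å, the card estimates 2.19 Å, and the calculation gives 2.21 Å; for N5-C3 eight of ten of the card's reactions have 2.21 Å to 2.47 Å, the card estimates 2.33 Å, and the calculation gives 2.22 Å. By how far its bonds have changed, this is an early transition state.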